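`CN(C)C(=O)c1ccc(-[c:7]2[n:6][s:3][c:1](=O)[o:9]2)o1`

Look at what sits on the reacting atoms as drawn. C7 carries a furan ring, and the furan's other carbon beside its ring oxygen bears a dimethylamide group; C1 carries a carbonyl oxygen. Here is the reaction, with the reacting atoms labelled: `CN(C)C(=O)c1ccc(-[c:7]2[n:6][s:3][c:1](=O)[o:9]2)o1>>CN(C)C(=O)c1ccc([C:7]#[N+:6][S-:3])o1.O=[C:1]=[O:9]`. As drawn, from left to right, this step is a loss of carbon dioxide from a 1,3,4-oxathiazol-2-one to a nitrile sulfide.

What do you have on the left? You have one molecule with two five-membered rings joined by a single bond: the furan and the ring made of C7, N6, S3, C1 and O9. Which atoms carry formal charges on that side? None of them do.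

And on the right? There you have two molecules. One is carbon dioxide, built from C1, O9 and the carbonyl oxygen that C1 carried. The other is `CN(C)C(=O)c1ccc([C:7]#[N+:6][S-:3])o1`, where the furan ends in an open chain of C7, N6 and S3, with a formal plus charge on N6 and a formal minus charge on S3.

Which bonds are gone? There are two of them: C7-O9 breaks and S3-C1 breaks. Those two cuts divide the ring into the two pieces of atoms you just met. Which bonds are new? You will find no pair of atoms joined on the right that was unjoined on the left. The change lies in bonds that are already there: C1-O9 rises to a double bond, and C7-N6 is drawn as a triple bond on the product side.

The class is one in which one molecule becomes two; both reaction energies are differences between the separate, relaxed molecules of the two sides, product side less reactant side; energies, geometries and harmonic frequencies alike come from B3LYP-D3(BJ)/def2-SVP, gas phase; free energies are for ideal gases at 298.15 K, each species at 1 atm. This step's reaction energy is 13.5 kcal/mol in electronic energy and -0.5 kcal/mol in free energy: a correction of -14.0 kcal/mol. By itself the entropy term is -12.7 kcal/mol: each of the two products has translation and rotation of its own, where the one reactant had a single share; beside the entropy term stands -1.3 kcal/mol of zero-point energy and thermal enthalpy. For the 8,144 computed steps of whatever class in which one molecule becomes two, the largest with 24 non-hydrogen atoms, the correction has a median of -15.1 kcal/mol, and four in five lie between -17.1 kcal/mol and -13.3 kcal/mol; for a similar step of a class not counted here: take 15.1 kcal/mol off its electronic reaction energy; margin 2.0 kcal/mol. That margin comes from the steps counted, most of which lose a small molecule, and does not hold for every class: many steps that split a molecule take off about 18 kcal/mol. In this class by itself 261 steps are counted: a median correction of -14.0 kcal/mol, with four in five from -14.4 kcal/mol to -13.8 kcal/mol; the step told here stands inside that range. With the class known, take 14.0 kcal/mol off a further step's electronic reaction energy to get the one in free energy, with a margin of 0.4 kcal/mol (how far that range reaches from its median); it is the correction's spread that the margin measures: how accurate the reaction energy is at this level is another matter. Worked on this step, the rule by the count of molecules gives -1.6 kcal/mol; computed: -0.5 kcal/mol; 1.1 kcal/mol apart, inside the count's margin of 2.0 kcal/mol. The class's rule on this step: 13.5 kcal/mol less 14.0 kcal/mol gives -0.5 kcal/mol, which is the computed value to the tenth; on this step the class's rule is the closer of the two. On the same geometries ωB97M-V/def2-TZVP gives this step an electronic reaction energy of +22.3 kcal/mol. In free energy that makes +8.3 kcal/mol, so the sign there depends on the level.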